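Student: In `CCN(C)NN=O`, how does the ethyl group get from one nitrogen to another, and how high is the climb?

Let us start with what the drawing shows. The labelled reactant is `C[N:5]([NH:4][N:8]=O)[CH2:1]C`. N5 is an amine nitrogen that carries a methyl group, the methylene carbon C1 of an ethyl group, and N4. N4 bears one hydrogen and is bonded to N8, the nitrogen of the nitroso group, which is doubly bonded to oxygen. The products are `C[CH2:1][N:8]=O` and `[H]/[N:4]=[N:5]\C`. Comparing the two sides tells us what must happen. C1-N8 forms. C1-N5 breaks. N4-N8 breaks. N5-N4 rises to a double bond. The four atoms C1, N5, N4 and N8 are the reacting atoms, and at the transition state they form a ring of four atoms.

What would one expect from the structures alone? A forecaster who saw no number reasoned that the nitrogen-nitrogen single bond next to the nitroso group should be among the weakest in the molecule. It therefore expected N4-N8 to stretch before C1-N5 gives way. The forecaster thought that the carbon would swing toward N8 only once that bond was loosened, so that the path would run in two stages. It expected the transition state to be central. For the barrier, the forecaster argued that a carbon shift across so small a ring should be costly, but that the weak bond would soften the cost.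

Now we walk along the path. Two conventions come beforehand. On the energies, the level is B3LYP-D3(BJ)/def2-SVP in the gas phase and the energies are given in electronic energy, unless something else is named; a barrier is counted from the minimum at the reactant end of the path. On the bonding, the charges are IAO charges and the bond orders are of Wiberg's kind, in the IAO basis.

Look at the three bonds around C1 and N8 at a point in the opening part of the stretch. 26% into the stretch of the path in which the bonds change, the electronic energy at B3LYP-D3(BJ)/def2-SVP in the gas phase stands at 35.8 kcal/mol above the minimum at the reactant end of the path; C1-N8 is 2.47 Å long (bond order 0.01), C1-N5 is 1.49 Å long (0.98), N4-N8 is 1.51 Å long (0.94).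

Next, where is the top? The calculation places a barrier of 80.9 kcal/mol in electronic energy above the minimum at the reactant end of the path at B3LYP-D3(BJ)/def2-SVP in the gas phase. A second level, applied to the same geometries, gives a barrier of 85.6 kcal/mol in electronic energy above the minimum at the reactant end of the path at ωB97M-V/def2-TZVP//B3LYP-D3(BJ)/def2-SVP in the gas phase. On the height, the blind forecast of 44.0 kcal/mol for the barrier in electronic energy above the minimum at the reactant end of the path at B3LYP-D3(BJ)/def2-SVP in the gas phase came out 36.9 kcal/mol too low.

As for the location of the summit, the transition state lies at 60% of the stretch of the path in which the bonds change. The blind forecast that the transition state would be central holds: judged by how far the bond changes have come, the transition state is central.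

Which of the two breaking bonds goes ahead of the other? Each bond has a midpoint of its change. N4-N8 is half changed at 53% of the stretch of the path in which the bonds change, and C1-N5 is half changed at 58% of that stretch. For the new bond, C1-N8 is half changed at 67% of that stretch. The sequence of the two cleavages: the blind forecast that N4-N8 would change before C1-N5 along the path stays open: the calculation does not settle it.

Does the path pause between the events? Concerning its form, the forecast that the path would run in two stages does not hold: the path runs in one stage.

Finally, look at the same three bonds at the product end of the stretch, where the nitroso nitrogen has the ethyl carbon beside it and the two fragments are parting. 98% into the stretch of the path in which the bonds change, the electronic energy at B3LYP-D3(BJ)/def2-SVP in the gas phase stands at 43.0 kcal/mol above the minimum at the reactant end of the path; C1-N8 is 1.60 Å long (bond order 0.91), C1-N5 is 2.60 Å long (0.02), N4-N8 is 2.33 Å long (0.09).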